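The first partner, `Br[C:8]#[N+:9][O-:6]`, is a chain of four atoms. A bromine sits on C8, C8 is drawn with a triple bond to N9, N9 carries the formal positive charge, and O6 at the end carries the negative one. The second partner, `CC[C:3]#[C:1]C(=O)OC`, is an alkyne. Its carbon C3 bears an ethyl group, and its carbon C1 bears a methyl ester group.

The product `CC[c:3]1[o:6][n:9][c:8](Br)[c:1]1C(=O)OC` is a ring of five atoms as drawn: C3, O6, N9, C8 and C1. Bromine stays on C8, the ester stays on C1 and the ethyl group stays on C3. Reading both sides of the equation, C8-C1 forms and O6-C3 forms. The carbon with the bromine is thus joined to the carbon with the ester, and the oxygen end is joined to the carbon with the ethyl group. The bonds N9-O6, C8-N9 and C1-C3 remain in the ring, and the reacting atoms form a ring of five atoms at the transition state.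

Several things are open. Where do the four atoms of the two new bonds stand at the reactant end of the path? Where on the path does the transition state lie, and how high is it? Do the bonds change in one go or in separate stages? Where do the atoms stand at the product end?

Two conventions are needed for the answers. On energies, the level is B3LYP-D3(BJ)/def2-SVP in the gas phase and the energies are given in electronic energy, unless something else is named; a barrier is counted from the complex of the two partners. On bonding, by bond order is meant the Wiberg bond order in the IAO basis.

Look at the two gaps between the partners at the reactant end, the one between the bromine-bearing carbon and the ester-bearing carbon, and the one between the oxygen and the ethyl-bearing carbon. In the calculation, at 1% of the stretch of the path in which the bonds change the electronic energy at B3LYP-D3(BJ)/def2-SVP in the gas phase is 9.5 kcal/mol above the complex of the two partners, with C8-C1 at 2.58 Å (bond order 0.06), O6-C3 at 2.51 Å (0.07).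

Next comes the position of the top of the profile. The calculation finds that the transition state lies at 22% of the stretch of the path in which the bonds change. Judged by how far the bond changes have come, the transition state is early.

How do the two new bonds compare there? The computed bond orders say that at the transition state, C8-C1 and O6-C3 are about equally far along.

How high is this top? The optimised structures yield a barrier in electronic energy above the complex of the two partners at B3LYP-D3(BJ)/def2-SVP in the gas phase that comes to 12.8 kcal/mol. Energies recomputed on the same geometries yield a barrier in electronic energy above the complex of the two partners at ωB97M-V/def2-TZVP//B3LYP-D3(BJ)/def2-SVP in the gas phase that comes to 14.7 kcal/mol.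

Is the change of the bonds split into separate stages beyond the top? Followed from end to end, along the path the bonds change in one stage.

What remains is the product end, where the same two contacts are ring bonds and the energy of the closing ring can be read beside them. There, at 98% of the stretch of the path in which the bonds change the electronic energy at B3LYP-D3(BJ)/def2-SVP in the gas phase is 59.6 kcal/mol below the complex of the two partners, with C8-C1 at 1.48 Å (bond order 1.16), O6-C3 at 1.42 Å (1.09).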